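The bonds to be made and broken are read from the labelled reaction `C[C:8](/[CH:6]=[N:1]/c1ccc(-c2ccncc2)cc1)=[N+:2]=[N-:3]>>C[c:8]1[cH:6][n:1](-c2ccc(-c3ccncc3)cc2)[n:3][n:2]1`. As drawn, from left to right, this step is a ring closure of an alpha-diazoimine to a 1,2,3-triazole. One bond forms, N1-N3, and none breaks: the single molecule on the left becomes the single molecule on the right, with every atom kept. The open form holds a chain of five heavy atoms, N1, C6, C8, N2 and N3, in that order. At one end stands N1, the nitrogen of the imine, doubly bonded to C6 and carrying an aryl group. At the other end stands N3, the terminal nitrogen of the diazo group; it bears a formal negative charge and has N2 as its sole neighbour. N2 bears a formal positive charge and sits between N3 and C8. C8, the diazo carbon, is doubly bonded to N2 as drawn and singly bonded to C6. The new bond joins the two ends of this chain, so a five-membered ring closes. In the product the ring runs N1, C6, C8, N2, N3 and back to N1, and the formal charges are gone. Drawn with alternating bonds, the ring shows what happens to the old imine unit: C6-C8 rises to a double bond and N1-C6 drops to a single bond, as does C8-N2 of the old diazo group. N2 and N3 remain joined. The groups at these atoms are few and plain. C8 carries a methyl group in both structures. C6 carries one hydrogen. N2 and N3 carry no substituent. N1 carries the aryl group, a phenyl ring with a pyridine ring at its para position; the pyridine ring is attached through the carbon opposite its nitrogen. N1 thus has two neighbours in the open form and three in the product: C6, N3 and the phenyl carbon. N3 goes from one neighbour to two. The phenyl and pyridine rings stay intact as drawn through the step, and C6 and C8, neighbours in both structures, end as the two carbon atoms of the new ring. Energies are electronic, at B3LYP-D3(BJ)/def2-SVP in the gas phase, counted from the minimum at the reactant end of the path; how far a bond has come means the share made of its change in Wiberg bond order between the path's two ends. The barrier comes to 6.7 kcal/mol, the reaction energy to -20.3 kcal/mol. The saddle point has N1-N3 at 2.29 Å (bond order 0.30). 20%: so far the forming bond has come at the saddle point; over 54 steps of the class, computed alike, the median is 20%, and the middle eight tenths run from 16% to 23%: this step lies inside that span. Cut in two at their median reaction energy, -22.4 kcal/mol, these steps part so: the more downhill half has its saddle points at a median of 19%, the other half at 21%: in this class the bonds have come less far at the saddle points of the more downhill steps; this step is of the less downhill half. Three classes computed alike, in the order of their median reaction energies, each with that median and with the median of how far the bonds have come at its saddle points: 405 steps of the kind a 1,3-dipolar cycloaddition of a sulfine (a thiocarbonyl oxide) to an alkyne: -57.5 kcal/mol, 30%; this step's own class, 54 steps: -22.4 kcal/mol, 20%; 73 steps of the kind a 1,5-shift of an acyl group between the two oxygens of an enol ester of a 1,3-dicarbonyl compound: +0.3 kcal/mol, 50%. On a next step of this step's class allow for 4 points to either side of the class's median: eight of ten or more of its steps lie within that; less far the more downhill that next step is. At the more reliable ωB97M-V/def2-TZVP the median reaction energy for the 1,3-dipolar cycloaddition of a sulfine to an alkyne would be about -50 kcal/mol in place of -57.5 kcal/mol.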